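`C[C:6](C)=[N+:4]=[N-:3].C[C:1](C1CCC1)=[CH2:9]`

The diazo compound `C[C:6](C)=[N+:4]=[N-:3]` carries two methyl groups on C6, and in both reactions it meets an alkene with a methylene end, C9, and a substituted end, C1. In the cyclobutyl member the alkene is `C=C(C)C1CCC1`, and the reaction as drawn is `C[C:6](C)=[N+:4]=[N-:3].C[C:1](C1CCC1)=[CH2:9]>>C[C:6]1(C)[N:4]=[N:3][C@@:1](C)(C2CCC2)[CH2:9]1`. In the propanoyl member the alkene is `[CH2:9]=[C:1](C)C(=O)CC`. C1 bears a methyl group in both alkenes. The one change is the other group on C1: a cyclobutyl ring in one member, a propanoyl group in the other, with its carbonyl carbon bonded directly to C1. The changed group therefore sits on an atom that gains a bond. C6-C9 forms and N3-C1 forms, and a ring of five atoms closes. In the same step C9-C1 drops to a single bond and C6-N4 drops to a single bond.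

The forecaster reasoned that two alkyl groups on C6 should make the diazo compound electron-rich. It reasoned that the barrier would fall as the alkene became more electron-poor. A cyclobutyl group would do nothing to lower the vacant orbital of the alkene, and that should leave a poor electronic match. The conjugated ketone of the propanoyl member would pull electron density out of the double bond and should lower that orbital sharply. The forecaster expected a markedly lower barrier for the propanoyl member and put a figure on the gap.

What follows is electronic energy at ωB97M-V/def2-TZVP on geometries from B3LYP-D3(BJ)/def2-SVP in the gas phase, with each barrier counted from the separated molecules, wherever nothing else is named. On the order of the two members, the blind forecast that the propanoyl member would have the lower barrier holds: the barrier in electronic energy above the separated molecules at ωB97M-V/def2-TZVP//B3LYP-D3(BJ)/def2-SVP in the gas phase for the cyclobutyl member, 12.7 kcal/mol, is higher than that for the propanoyl member, 5.4 kcal/mol. The blind forecast of 6.0 kcal/mol for the gap by which the propanoyl member would lie below the other, both barriers taken in electronic energy above the separated molecules at ωB97M-V/def2-TZVP//B3LYP-D3(BJ)/def2-SVP in the gas phase, came out 1.3 kcal/mol too small, which counts as a hit. Stated as a single difference, the barrier in electronic energy above the separated molecules at ωB97M-V/def2-TZVP//B3LYP-D3(BJ)/def2-SVP in the gas phase of the cyclobutyl member lies 7.3 kcal/mol above that of the propanoyl member.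

What remains is the transition state of each member. The bond orders are of Wiberg's kind, in the IAO basis, at B3LYP-D3(BJ)/def2-SVP. C1 carries the changed group. The bond to take up next is N3-C1. The share of its change in bond order that N3-C1 has made at the transition state of the cyclobutyl member, 27%, is larger than that at the transition state of the propanoyl member, 20%. Within the propanoyl member, at the transition state of the propanoyl member, N3-C1 is less advanced than C6-C9. The other forming bond, C6-C9, enters the next comparison: the two members are about the same in the mean share of their change in bond order that the two forming bonds have made and the share of its change in bond order that C6-C9 has made, all at the transition state. The evenness of the two bond changes has its own measure: the synchronicity at the transition state of the propanoyl member, 0.70, is smaller than that at the transition state of the cyclobutyl member, 0.90. As for the place of the saddle point along the path, the transition state is early in both members.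

The step ends at the five-membered rings `CC1(C)C[C@](C)(C2CCC2)N=N1` and `CCC(=O)[C@@]1(C)CC(C)(C)N=N1`. For these two ends of the path, the reaction energy in electronic energy between the separate, relaxed molecules of the two sides at ωB97M-V/def2-TZVP//B3LYP-D3(BJ)/def2-SVP in the gas phase for the cyclobutyl member, -45.0 kcal/mol, is lower than that for the propanoyl member, -42.5 kcal/mol. Finally, the barrier in electronic energy above the separated molecules at B3LYP-D3(BJ)/def2-SVP in the gas phase for the cyclobutyl member, 9.4 kcal/mol, is higher than that for the propanoyl member, 1.5 kcal/mol.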